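What has to be known before any energy? To start with, what sits on the reacting atoms, and the reaction as drawn tells that: `Fc1c(F)c(F)c([C:8]#[N+:9][S-:4])c(F)c1F.C[C:7]#[C:3]Br>>C[c:7]1[s:4][n:9][c:8](-c2c(F)c(F)c(F)c(F)c2F)[c:3]1Br`. In the nitrile sulfide, C8 carries a phenyl ring with five fluorines, N9 stands next to C8, and S4 ends the chain. In the alkyne, C3 carries bromine and C7 carries a methyl group. Two bonds form, C8-C3 and S4-C7. In the product, then, C3 with its bromine stands between C8 and C7. The product as drawn holds a five-membered ring of sulfur, nitrogen and three carbons.

As drawn, from left to right, this step is a 1,3-dipolar cycloaddition of a nitrile sulfide to an alkyne.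

Where do the structures behind any number come from? The saddle point and the minima on both sides were optimised at B3LYP-D3(BJ)/def2-SVP, and every other level is a single point on those structures. What stays open is how high the barrier is at that level, how large the reaction energy is, and how far each number differs at the other levels. What follows is electronic energy at B3LYP-D3(BJ)/def2-SVP in the gas phase wherever nothing else is named, with each barrier counted from the separated molecules.

How high, then? For the height, the calculation has a barrier in electronic energy above the separated molecules at B3LYP-D3(BJ)/def2-SVP in the gas phase that comes to 7.6 kcal/mol. For the two sides, it has a reaction energy of -83.5 kcal/mol in electronic energy between the separate, relaxed molecules of the two sides at B3LYP-D3(BJ)/def2-SVP in the gas phase. How much of that barrier hangs on the dispersion term? At B3LYP-D3(BJ)/def2-SVP, in electronic energy, the D3(BJ) dispersion term lowers the barrier, counted from the separated molecules, by 9.8 kcal/mol.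

What does B3LYP/def2-SVP give? On the same geometries it returns a barrier in electronic energy above the separated molecules at B3LYP/def2-SVP//B3LYP-D3(BJ)/def2-SVP in the gas phase that comes to 17.4 kcal/mol. Beside it stands a reaction energy of -73.2 kcal/mol in electronic energy between the separate, relaxed molecules of the two sides at B3LYP/def2-SVP//B3LYP-D3(BJ)/def2-SVP in the gas phase.

Does a change of basis set matter for this functional? Take B3LYP/6-31G(d). The computed height is a barrier in electronic energy above the separated molecules at B3LYP/6-31G(d)//B3LYP-D3(BJ)/def2-SVP in the gas phase that comes to 17.4 kcal/mol. Its companion is a reaction energy of -75.4 kcal/mol in electronic energy between the separate, relaxed molecules of the two sides at B3LYP/6-31G(d)//B3LYP-D3(BJ)/def2-SVP in the gas phase. Going from B3LYP-D3(BJ)/def2-SVP to B3LYP/6-31G(d)//B3LYP-D3(BJ)/def2-SVP, in electronic energy in the gas phase, raises the barrier, counted from the separated molecules, by 9.8 kcal/mol.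

A sceptic now asks for another functional on that basis set. What does M06-2X/6-31G(d) say? On the same geometries the calculation yields a barrier in electronic energy above the separated molecules at M06-2X/6-31G(d)//B3LYP-D3(BJ)/def2-SVP in the gas phase that comes to 12.3 kcal/mol. With it comes a reaction energy of -87.9 kcal/mol in electronic energy between the separate, relaxed molecules of the two sides at M06-2X/6-31G(d)//B3LYP-D3(BJ)/def2-SVP in the gas phase. Going from B3LYP-D3(BJ)/def2-SVP to M06-2X/6-31G(d)//B3LYP-D3(BJ)/def2-SVP, in electronic energy in the gas phase, raises the barrier, counted from the separated molecules, by 4.7 kcal/mol.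

What, then, of ωB97X-D/def2-SVP? Here the calculation arrives at a barrier in electronic energy above the separated molecules at ωB97X-D/def2-SVP//B3LYP-D3(BJ)/def2-SVP in the gas phase that comes to 11.5 kcal/mol. The two sides are separated by a reaction energy of -90.2 kcal/mol in electronic energy between the separate, relaxed molecules of the two sides at ωB97X-D/def2-SVP//B3LYP-D3(BJ)/def2-SVP in the gas phase. Going from B3LYP-D3(BJ)/def2-SVP to ωB97X-D/def2-SVP//B3LYP-D3(BJ)/def2-SVP, in electronic energy in the gas phase, raises the barrier, counted from the separated molecules, by 3.9 kcal/mol.

One level remains, PBE0-D3(BJ)/def2-TZVP. What does it return? The answer is a barrier in electronic energy above the separated molecules at PBE0-D3(BJ)/def2-TZVP//B3LYP-D3(BJ)/def2-SVP in the gas phase that comes to 9.8 kcal/mol. Alongside stands a reaction energy of -93.5 kcal/mol in electronic energy between the separate, relaxed molecules of the two sides at PBE0-D3(BJ)/def2-TZVP//B3LYP-D3(BJ)/def2-SVP in the gas phase. Going from B3LYP-D3(BJ)/def2-SVP to PBE0-D3(BJ)/def2-TZVP//B3LYP-D3(BJ)/def2-SVP, in electronic energy in the gas phase, raises the barrier, counted from the separated molecules, by 2.2 kcal/mol.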